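The diene is `c1csc(/[CH:1]=[CH:9]/[CH:8]=[CH2:2])c1`: four carbons in a row, C1, C9, C8 and C2, with double bonds between C1 and C9 and between C8 and C2. C1 carries a hydrogen and the thiophene ring, attached through the ring carbon next to sulfur. C2, at the other end, is a bare methylene end with no substituent. The partner is `C[C:5]#[C:7]C#N`: a triple bond between C5 and C7, with a methyl group on C5 and a cyano group on C7. The two ends of the diene differ and the two ends of the triple bond differ, so the molecules can meet in two ways.

One way is the meta path, `c1csc(/[CH:1]=[CH:9]/[CH:8]=[CH2:2])c1.C[C:5]#[C:7]C#N>>C[C:5]1=[C:7](C#N)[CH2:2][CH:8]=[CH:9][C@@H:1]1c1cccs1`. Here C2-C7 forms and C1-C5 forms: the methylene end bonds to the cyano-bearing carbon, and the thiophene-bearing carbon bonds to the methyl-bearing carbon. The other way is the ortho path, `c1csc(/[CH:1]=[CH:9]/[CH:8]=[CH2:2])c1.C[C:5]#[C:7]C#N>>C[C:5]1=[C:7](C#N)[C@H:1](c2cccs2)[CH:9]=[CH:8][CH2:2]1`. Here C2-C5 forms and C1-C7 forms, with the pairing swapped: the thiophene-bearing carbon now stands in the ring next to the cyano-bearing carbon.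

Each path closes a six-membered ring through two new bonds. Both share the changes in the old skeleton: C8-C9 rises to a double bond, C2-C8 and C9-C1 drop to a single bond, and the triple bond between C5 and C7 ends up double. At each saddle point the reacting atoms form a ring of six atoms.

What stays open: how long are the new bonds at each saddle point, how do the charges sit on the reacting carbons, how high is each barrier, and do the two products differ in energy?

The bond orders are of Wiberg's kind, in the IAO basis and the charges are IAO charges, at B3LYP-D3(BJ)/def2-SVP.

Start with the meta path. Its optimised saddle point has C2-C7 at 2.21 Å and C1-C5 at 2.39 Å at the meta transition state. The two end carbons of the diene hold -0.24 e on C2 and -0.12 e on C1. The two carbons of the old triple bond hold -0.11 e on C7 and 0.02 e on C5.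

Now the ortho path, same questions. Its saddle point has C2-C5 at 2.04 Å and C1-C7 at 2.78 Å at the ortho transition state. The end carbons of the diene hold -0.26 e on C2 and -0.10 e on C1. The carbons of the old triple bond hold 0.03 e on C5 and -0.13 e on C7.

Next, the heights. What follows is electronic energy at ωB97M-V/def2-TZVP on geometries from B3LYP-D3(BJ)/def2-SVP in the gas phase, with each barrier counted from the separated molecules, wherever nothing else is named. Set side by side, going from the ortho path to the meta path lowers the barrier in electronic energy above the separated molecules at ωB97M-V/def2-TZVP//B3LYP-D3(BJ)/def2-SVP in the gas phase by 1.1 kcal/mol, from 22.7 kcal/mol to 21.6 kcal/mol. The meta path is favoured over the ortho path, of the paths computed. That verdict belongs to ωB97M-V/def2-TZVP, and only a minority of the levels tried name the same path.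

Back to the saddle points. Where on the path do they stand? The transition state is early in both paths. And which new bond has come further on the ortho path? At the ortho transition state, C1-C7 is less advanced than C2-C5.

What about the two products? The reaction energy in electronic energy between the separate, relaxed molecules of the two sides at ωB97M-V/def2-TZVP//B3LYP-D3(BJ)/def2-SVP in the gas phase on the ortho path, -59.9 kcal/mol, and that on the meta path, -60.1 kcal/mol, are about the same.

One more pair of barriers belongs beside these: the barrier in electronic energy above the separated molecules at B3LYP-D3(BJ)/def2-SVP in the gas phase on the ortho path, 14.2 kcal/mol, is lower than that on the meta path, 16.6 kcal/mol.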